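`O=[C:7]1[CH:2]=[C:5](c2ccncc2)[C@@H:1]1F>>O=[C:7]=[CH:2]/[C:5](c1ccncc1)=[CH:1]\F`

`O=C[C:5]1=[CH:2][C:7](=O)[C@H:1]1F>>O=C/[C:5]([CH:2]=[C:7]=O)=[CH:1]/F`

The pair shown is made of two reactions of a single class: from left to right as drawn, an electrocyclic ring opening of a cyclobutenone to a vinylketene each time.

The one change between the two structures is the group on C5: a 4-pyridyl group in the 4-pyridyl member, a formyl group in the formyl member. In both members the left-hand side is a four-membered ring ketone with a ring double bond and one fluorine. Its ring atoms are C7, the carbonyl carbon; C2, which carries a hydrogen; C5, which carries the changed group; and C1, which carries fluorine and hydrogen. The right-hand side of both members is an open chain with no four-membered ring left, a ketene at one end and a fluorinated alkene carbon at the other. Between the two sides, C7-C1 breaks. C7-C2 rises to a double bond, which gives the ketene unit with the oxygen on C7. C5-C1 rises to a double bond, which puts the fluorine on an alkene carbon. C2-C5 drops to a single bond. The changed group is bonded directly to C5 on both sides, an atom whose bonds change. In the 4-pyridyl member C5 is bonded to the ring carbon para to the nitrogen. In the formyl member C5 is bonded to the formyl carbon, which bears the aldehyde oxygen.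

Only the medium changes; the reaction energies stay electronic and at B3LYP-D3(BJ)/def2-SVP; structures are not part of the comparison: reactants and products are the gas-phase ones in both media; reaction energies are ranked with their signs, the more negative being the lower, and not ranked at 1.0 kcal/mol or less apart; one definition serves both members: right-hand side less left-hand side, taken between the reactant and the product, each at its lowest located minimum.

For the reaction energy in the gas phase the calculation returns -3.7 kcal/mol for the 4-pyridyl member and -17.1 kcal/mol for the formyl member; the two differ by 13.4 kcal/mol, with the formyl member the lower.

In a conductor-like polarizable continuum model of toluene the 4-pyridyl member shows a reaction energy of -2.3 kcal/mol, the formyl member one of -15.8 kcal/mol; the two differ by 13.5 kcal/mol, with the formyl member the lower.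

Run the formyl member's reaction forwards and the 4-pyridyl member's backwards, on paper: the energy of that exchange is the formyl member's reaction energy less the 4-pyridyl member's.

As the medium changes, the 4-pyridyl member's reaction energy shifts by +1.4 kcal/mol, the formyl member's by +1.3 kcal/mol; with its sign, the difference is -13.4 kcal/mol before and -13.5 kcal/mol after the change, 0.1 kcal/mol apart.

From 256 reactions of this class 275 pairs were formed and counted: this change of medium shifts a reaction energy by 1.0 kcal/mol and the difference within a pair by 0.3 kcal/mol, median sizes; in eight pairs out of ten the difference changes by at most 0.5 kcal/mol; of 198 pairs with a lower member in the gas phase, that member is still the lower in the conductor-like model of toluene in 188, the other one in none, and the call is too close in 10; that count includes this pair.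

Looking ahead to the next pair of this class, the difference in the gas phase is kept as the estimate in the conductor-like model of toluene, with 0.5 kcal/mol either way covering eight cases out of ten; in 188 of the 198 ranked pairs the lower member stays the same; for a single reaction energy the median shift is 1.0 kcal/mol, two times the difference's 0.3 kcal/mol or more; what is measured is the change of medium, not the error of the continuum model.

In this pair the difference changes by 0.1 kcal/mol, within the rule's 0.5 kcal/mol; the ranking is the same both times: the formyl member lies lower in the gas phase and in the conductor-like model of toluene.

How often such an estimate holds was counted on some computed cases of the class; for further cases it may hold less often.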